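`CN(C)C(=O)[CH:6]=[N+:7]=[N-:5].c1cc(C[C:8]#[CH:2])co1`

Study notes, diazo amide meets alkyne. C6 carries one hydrogen and the dimethylamide group and is bonded to N7, with N5 at the end of the diazo chain. On the alkyne, C2 is the terminal carbon with its hydrogen, while C8 carries a methylene group that links it to a furan ring. The step as drawn: `CN(C)C(=O)[CH:6]=[N+:7]=[N-:5].c1cc(C[C:8]#[CH:2])co1>>CN(C)C(=O)[C@@H:6]1[N:7]=[N:5][CH:2]=[C:8]1Cc1ccoc1`.

As drawn, from left to right, this step is a 1,3-dipolar cycloaddition of a diazo compound to an alkyne.

Reading the drawing: C6-C8 forms and N5-C2 forms, both in the same step, C6-N7 drops to a single bond, and C2-C8 drops from a triple to a double bond. The product ring holds five atoms: C6, N7, N5, C2 and C8.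

What should the structures alone suggest? The forecaster reasoned that the dimethylamide group would pull electron density out of the diazo unit and make C6 a weaker nucleophile. It thought that an alkyne bearing only the furylmethyl group would be neither a strong acceptor nor a strong donor. The forecaster concluded that the frontier-orbital gap would be moderate. A barrier above that of an electron-poor alkyne was expected. For the energy of the whole step, the forecaster reasoned that two pi bonds would be traded for two new single bonds and that this should release energy. It expected a smaller gain than an aromatic ring would bring.

Time for the calculation. Throughout these notes, energies are given in electronic energy at ωB97M-V/def2-TZVP//B3LYP-D3(BJ)/def2-SVP in the gas phase and a barrier is counted from the separated molecules, unless something else is named. The step has a barrier that comes to 16.9 kcal/mol in electronic energy above the separated molecules at ωB97M-V/def2-TZVP//B3LYP-D3(BJ)/def2-SVP in the gas phase. The blind forecast of 17.0 kcal/mol for the barrier in electronic energy above the separated molecules at ωB97M-V/def2-TZVP//B3LYP-D3(BJ)/def2-SVP in the gas phase lies 0.1 kcal/mol over the calculated value and counts as a hit.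

Next, the kind of energy. Zero-point energy is the vibrational energy that a molecule keeps even at absolute zero. Counting that term gives a barrier that comes to 18.6 kcal/mol in electronic energy with zero-point energy above the separated molecules at ωB97M-V/def2-TZVP//B3LYP-D3(BJ)/def2-SVP in the gas phase. The thermal correction brings us to a barrier that comes to 17.8 kcal/mol in enthalpy above the separated molecules at ωB97M-V/def2-TZVP//B3LYP-D3(BJ)/def2-SVP in the gas phase. Then comes the big step in bookkeeping, with a barrier that comes to 32.9 kcal/mol in free energy (harmonic, 1 atm) above the separated molecules at ωB97M-V/def2-TZVP//B3LYP-D3(BJ)/def2-SVP in the gas phase. The low-mode treatment yields a barrier that comes to 33.4 kcal/mol in free energy (low modes after Grimme, 1 atm) above the separated molecules at ωB97M-V/def2-TZVP//B3LYP-D3(BJ)/def2-SVP in the gas phase. The other standard state gives a barrier that comes to 31.0 kcal/mol in free energy (harmonic, 1 M) above the separated molecules at ωB97M-V/def2-TZVP//B3LYP-D3(BJ)/def2-SVP in the gas phase. With the low-mode treatment on top, the entry is a barrier that comes to 31.5 kcal/mol in free energy (low modes after Grimme, 1 M) above the separated molecules at ωB97M-V/def2-TZVP//B3LYP-D3(BJ)/def2-SVP in the gas phase.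

Where the step leads. The path ends with a reaction energy that comes to -47.5 kcal/mol in electronic energy between the minima at the two ends of the path at ωB97M-V/def2-TZVP//B3LYP-D3(BJ)/def2-SVP in the gas phase. The same pair of minima carries a reaction energy that comes to -44.2 kcal/mol in electronic energy between the minima at the two ends of the path at B3LYP-D3(BJ)/def2-SVP in the gas phase. The step also has a reaction energy that comes to -53.6 kcal/mol in electronic energy between the separate, relaxed molecules of the two sides at ωB97M-V/def2-TZVP//B3LYP-D3(BJ)/def2-SVP in the gas phase. The blind forecast of -35.0 kcal/mol for the reaction energy in electronic energy between the separate, relaxed molecules of the two sides at ωB97M-V/def2-TZVP//B3LYP-D3(BJ)/def2-SVP in the gas phase lies 18.6 kcal/mol over the calculated value.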